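In `CCOc1cccc([C:3]#[N+:5][S-:1])c1` the reacting chain runs C3, N5, S1: C3 carries a benzene ring with an ethoxy group meta to the point of attachment, N5 bears the formal positive charge, and S1 stands at the end of the chain with the formal negative charge. The partner, `[CH:8]#[CH:2]`, offers C8 and C2, each with one hydrogen and no other group. The drawn product is `CCOc1cccc(-[c:3]2[n:5][s:1][cH:2][cH:8]2)c1`. Two bonds form on the way there, C3-C8 and S1-C2. The aryl group ends up on a five-membered ring that holds one nitrogen and one sulfur atom. As drawn, from left to right, this step is a 1,3-dipolar cycloaddition of a nitrile sulfide to an alkyne.

The structures name the bonds and stop there. How high does the saddle point between these two ends stand? And which number deserves the name of barrier, given that one saddle point can be quoted in several kinds of energy? All the figures that come next belong to that one saddle point; what changes from one to the next is what is counted in the energy.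

Energies are given in electronic energy at ωB97M-V/def2-TZVP//B3LYP-D3(BJ)/def2-SVP in the gas phase, unless something else is named, and a barrier is counted from the separated molecules. On that footing the calculation finds a barrier in electronic energy above the separated molecules at ωB97M-V/def2-TZVP//B3LYP-D3(BJ)/def2-SVP in the gas phase that comes to 11.4 kcal/mol. What does the zero-point energy add? Including it brings a barrier in electronic energy with zero-point energy above the separated molecules at ωB97M-V/def2-TZVP//B3LYP-D3(BJ)/def2-SVP in the gas phase that comes to 12.2 kcal/mol. Going from electronic energy to electronic energy with zero-point energy at B3LYP-D3(BJ)/def2-SVP in the gas phase moves the barrier, counted from the separated molecules, by 0.8 kcal/mol, which counts as about the same. Enthalpy is the next kind of energy to place. Here the step has a barrier in enthalpy above the separated molecules at ωB97M-V/def2-TZVP//B3LYP-D3(BJ)/def2-SVP in the gas phase that comes to 11.4 kcal/mol. Going from electronic energy to enthalpy at B3LYP-D3(BJ)/def2-SVP in the gas phase moves the barrier, counted from the separated molecules, by 0.0 kcal/mol, which counts as about the same.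

The free energy of activation is the free energy of the saddle point minus that of the starting molecules, at a stated temperature and standard state. For this saddle point it comes out as a barrier in free energy (harmonic, 1 atm) above the separated molecules at ωB97M-V/def2-TZVP//B3LYP-D3(BJ)/def2-SVP in the gas phase that comes to 22.1 kcal/mol. Going from electronic energy to free energy (harmonic, 1 atm) at B3LYP-D3(BJ)/def2-SVP in the gas phase raises the barrier, counted from the separated molecules, by 10.7 kcal/mol.

How much does the handling of the low modes matter? Treated after Grimme, they yield a barrier in free energy (low modes after Grimme, 1 atm) above the separated molecules at ωB97M-V/def2-TZVP//B3LYP-D3(BJ)/def2-SVP in the gas phase that comes to 22.5 kcal/mol. Going from electronic energy to free energy (low modes after Grimme, 1 atm) at B3LYP-D3(BJ)/def2-SVP in the gas phase raises the barrier, counted from the separated molecules, by 11.1 kcal/mol.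

The standard state is the last choice to place. Changing it in the harmonic treatment yields a barrier in free energy (harmonic, 1 M) above the separated molecules at ωB97M-V/def2-TZVP//B3LYP-D3(BJ)/def2-SVP in the gas phase that comes to 20.2 kcal/mol. Going from electronic energy to free energy (harmonic, 1 M) at B3LYP-D3(BJ)/def2-SVP in the gas phase raises the barrier, counted from the separated molecules, by 8.8 kcal/mol. With the low modes after Grimme, the same change yields a barrier in free energy (low modes after Grimme, 1 M) above the separated molecules at ωB97M-V/def2-TZVP//B3LYP-D3(BJ)/def2-SVP in the gas phase that comes to 20.6 kcal/mol. Going from electronic energy to free energy (low modes after Grimme, 1 M) at B3LYP-D3(BJ)/def2-SVP in the gas phase raises the barrier, counted from the separated molecules, by 9.2 kcal/mol.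

Where does the step lead? The path ends with a reaction energy in electronic energy between the minima at the two ends of the path at ωB97M-V/def2-TZVP//B3LYP-D3(BJ)/def2-SVP in the gas phase that comes to -83.6 kcal/mol. The same path shows a reaction energy in electronic energy between the minima at the two ends of the path at B3LYP-D3(BJ)/def2-SVP in the gas phase that comes to -76.6 kcal/mol.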